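The groups on and next to the reacting atoms can be read from the drawing of this step: `O=C1[O:8][C@H:9]2C[C@@H:2]12>>O=C1[O+:8]=[C-:9]C[CH2:2]1`. Steps of two public data sets, computed anew, with the same pattern of forming, breaking and order-changing bonds between the same elements make up its class.

What is the reactant? It is a bicyclic ring ester with five ring atoms, four of them carbon and one oxygen. A cyclopropane ring of C2, C9 and a methylene carbon shares one edge with a four-membered ring of C2, C9, O8 and the carbonyl carbon. The shared edge is the bond between C2 and C9.

What sits on each labelled atom? C9 bears H9 and the ring oxygen O8, and it is also bonded to the methylene carbon and to C2. C2 bears one unnamed hydrogen and is bonded to the carbonyl carbon, the methylene carbon and C9. O8 is the ester oxygen, bonded to C9 and to the carbonyl carbon.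

Which bonds change? C9-H9 breaks. C2-H9 forms. C9-C2 breaks in the same step, and this opens the edge that the two rings share. O8-C9 rises to a double bond.

What is new in the product? One five-membered ring remains, made up of the carbonyl carbon, O8, C9, the methylene carbon and C2. C2 bears two hydrogens, the former H9 among them. C9 carries no hydrogen and has a formal negative charge, and O8, doubly bonded to C9, has a formal positive charge.

Counted from the minimum at the reactant end of the path: electronic energies, gas phase, geometries from B3LYP-D3(BJ)/def2-SVP throughout. Between B3LYP/def2-SVP and B3LYP-D3(BJ)/def2-SVP this step's barrier moves by -0.5 kcal/mol: from 58.1 kcal/mol to 57.6 kcal/mol. For that change the class's median is -0.3 kcal/mol over 223 steps computed alike; eight of ten lie between -0.6 kcal/mol and +0.2 kcal/mol; this step lies inside that span. The class's median move, -0.3 kcal/mol, is small: what counts on a next step of this class computed alike is the allowance: the barrier at B3LYP/def2-SVP with the median added came within 0.5 kcal/mol of the barrier at B3LYP-D3(BJ)/def2-SVP in eight of ten or more of these steps. For this step the sum is 57.8 kcal/mol and the barrier at B3LYP-D3(BJ)/def2-SVP 57.6 kcal/mol: 0.2 kcal/mol apart, within the allowance; without the median added the miss is 0.5 kcal/mol; this step is itself among the 223 steps counted.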